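In the step `C/[CH:5]=[CH:7]/O[N:9](C)[C:4](N)=O>>C[CH:5]([C:4](N)=O)[CH:7]1O[N:9]1C`, the bonds change in a ring of four reacting atoms at the saddle point: C4, C5, C7 and N9. In this step, as in every member of its class, a carbon-carbon bond forms, a carbon-nitrogen bond forms, a carbon-nitrogen bond breaks and a carbon-carbon double bond becomes a single bond; the members are steps that start from one molecule, all from two public data sets and recomputed here. In the steps of one class the same bonds change and the same ones share an atom; the members have at most 10 non-hydrogen atoms.

The reactant is one open-chain molecule in which an oxygen joins an alkene to a urea unit. C5 and C7 are the two carbons of the double bond, and the methyl group on C5 stands trans to the oxygen on C7 as drawn. Each of these two carbons also bears one hydrogen. The oxygen on C7 is bonded to N9, which bears a methyl group and the carbonyl carbon C4. C4 carries its doubly bonded oxygen and an amino group. C4-C5 forms. N9-C7 forms. N9-C4 breaks. C7-C5 drops to a single bond. The product contains a new three-membered ring of C7, the oxygen and N9, in which N9 bears its methyl group and C7 bears one hydrogen and C5. C5 now bears C4, which makes the carbonyl carbon and its amino group a primary amide group on the carbon next to the ring.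

One level throughout, B3LYP-D3(BJ)/def2-SVP, gas phase, geometries and harmonic frequencies included; in this class one molecule passes through the saddle point; each barrier is taken from the minimum at the reactant end of the path. At absolute zero the vibrations still hold energy, the zero-point energy; its change up to the saddle point corrects the electronic barrier. For this step the calculation gives 74.8 kcal/mol in electronic energy and 72.9 kcal/mol with zero-point energy: its correction is -1.9 kcal/mol. -2.0 kcal/mol is the median correction over 180 of the class's steps, and -3.8 kcal/mol to -1.2 kcal/mol holds four in five of them; the step told here lies inside that range. An estimate for a further step of the class: its electronic barrier with 2.0 kcal/mol taken off, give or take 1.8 kcal/mol; at least four counted steps in five bear that out. 74.8 kcal/mol less 2.0 kcal/mol leaves 72.8 kcal/mol; computed: 72.9 kcal/mol; the gap, 0.1 kcal/mol, lies inside the margin.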